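`[N-:9]=[N+:7]=[O:5].COC(=O)C[C:4](C)=[CH2:1]`

We begin with the ring of five atoms in which the bonds change: C1, C4, N9, N7 and O5. Three of these atoms come from one partner and two from the other. We draw the step as `[N-:9]=[N+:7]=[O:5].COC(=O)C[C:4](C)=[CH2:1]>>COC(=O)C[C@@:4]1(C)[N:9]=[N:7][O:5][CH2:1]1`. As drawn, from left to right, this step is a 1,3-dipolar cycloaddition of nitrous oxide to an alkene.

Let us read the left side slowly. In nitrous oxide as drawn, N7 stands in the middle and bears the positive formal charge. N9, at one end, bears the negative formal charge, and O5 stands at the other end. Each of these two end atoms is double-bonded to N7. In the alkene, C1 is a methylene end, double-bonded to C4. C4 carries a methyl group and a methylene link to the ester group.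

Now the right side. The drawn ring runs C4, N9, N7, O5, C1 and back to C4, with a double bond between N9 and N7. The ester group and the methyl group stand outside the ring. C4 has four different neighbours there: C1, N9, the methyl carbon and the methylene carbon of the side chain. Two bonds form: O5-C1 closes one side of the ring and N9-C4 closes the other. O5-N7 drops to a single bond, and C1-C4 drops to a single bond.

With that on the board, we can walk the path from the reactant end. Where does the transition state lie? The transition state lies at 45% of the stretch of the path in which the bonds change.

Energies come next, and we need our convention for them. Unless something else is named, an energy here is an electronic energy at B3LYP-D3(BJ)/def2-SVP in the gas phase and a barrier is counted from the complex of the two partners. How high does the transition state stand? The climb to it comes out as a 28.1 kcal/mol barrier above the complex of the two partners, in electronic energy at B3LYP-D3(BJ)/def2-SVP in the gas phase. Beside that stands a 32.3 kcal/mol barrier above the complex of the two partners, in electronic energy at ωB97M-V/def2-TZVP//B3LYP-D3(BJ)/def2-SVP in the gas phase.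

Now we turn to the bonds themselves. By bond order is meant the Wiberg bond order in the IAO basis, by charge the IAO charge. How far have the two forming bonds come at the transition state? Early or late is judged here by the bond orders: on average the two forming bonds have come 41% of their way at the transition state (early under 40%, late over 60%), which makes it central; the place on the way, in per cent of the stretch, is a second measure. Along the path the bonds change in one stage.

We keep our eyes on O5 with C1 and on N9 with C4. 50% into the stretch of the path in which the bonds change, the electronic energy at B3LYP-D3(BJ)/def2-SVP in the gas phase stands at 27.9 kcal/mol above the complex of the two partners; O5-C1 is 2.02 Å long (bond order 0.41), N9-C4 is 1.99 Å long (0.46).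

We move on along the path and stay with the same two pairs of atoms, O5 with C1 and N9 with C4. 99% into that stretch the energy stands at 1.0 kcal/mol; O5-C1 is 1.53 Å long (bond order 0.88), N9-C4 is 1.58 Å long (0.89).

At 99% of that stretch the path is not yet at its end: the energy there lies 4.9 kcal/mol above the minimum at the product end of the path. For the step as a whole, the calculation finds a reaction energy that comes to -3.9 kcal/mol between the minima at the two ends of the path, in electronic energy at B3LYP-D3(BJ)/def2-SVP in the gas phase.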